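`[C@H:3]1([CH2:4][CH2:1][CH2:6][N:9]([CH2:5]1)[C:8](c1cnc2ccccc2n1)=[O:2])[c:7]1ccccc1`

The moving part is the saturated ring C6-C1-C4-C3-C5-N9, drawn here: `[C@H:3]1([CH2:4][CH2:1][CH2:6][N:9]([CH2:5]1)[C:8](c1cnc2ccccc2n1)=[O:2])[c:7]1ccccc1`. The motion is a piperidine ring leaving its chair. Going around the ring, C3 is the stereocentre and carries the phenyl group through C7, while N9 is a ring atom and also the amide nitrogen. Its carbonyl carbon C8 holds O2 and links onward to the quinoxaline ring system. C5 stands between these two substituted atoms, and C1, C4 and C6 bear only hydrogens. Behind both geometries and energies stands a neural network potential named OrbMol v2. The drawing leaves several things open. What shapes does the ring take at the two ends of this step? Which way does the phenyl group point at the start? How deep does the ring pucker along the way? Does the amide unit stay in one plane while N9 moves with the ring? From the chair the ring passes to a twist-boat. In the chair, C7 on C3 is equatorial. The potential aims to copy ωB97M-V/def2-TZVPD. The ring's puckering amplitude goes from 0.57 Å in the chair to 0.60 Å at the transition state and to 0.76 Å in the twist-boat. The twist about C8-N9 (zero when flat) is about 5° at the saddle point. Counting starts at the first minimum, in gas-phase electronic energy. The chair leaves over a barrier of 7.9 kcal/mol. The barrier is that of one initial conformer. The step ends 4.9 kcal/mol above its start. My notes also list 3.0 kcal/mol for the reverse step. The other chair lies beyond this step and was not calculated.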